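`FC(F)(F)O/[CH:5]=[CH:7]/COC/[CH:8]=[CH:4]/[CH:2]=[CH2:9]`

C9-C5 and C8-C7 are the two bonds you have to make in this reaction, and you can find both ends of each in the drawing: `FC(F)(F)O/[CH:5]=[CH:7]/COC/[CH:8]=[CH:4]/[CH:2]=[CH2:9]>>FC(F)(F)O[C@H:5]1[CH2:9][CH:2]=[CH:4][C@@H:8]2COC[C@@H:7]21`. As drawn, from left to right, this step is an intramolecular Diels-Alder reaction.

What is the molecule on the left? It is one open chain, an ether. On one side of the oxygen, a methylene carbon carries C7, and C7 is doubly bonded to C5, which bears a trifluoromethoxy group. On the other side, a methylene carbon carries C8, and from there runs the diene: C8 double to C4, C4 single to C2, C2 double to the methylene end C9. What has to break? As drawn, no bond breaks outright. C5-C7 drops to a single bond, and so do C9-C2 and C4-C8, while C2-C4 rises to a double bond. And the molecule on the right? You now have two rings sharing C8-C7. The six-membered ring, all carbon, runs C5, C9, C2, C4, C8, C7, with its one double bond at C2-C4. The five-membered ring runs C7, a methylene carbon, the oxygen, a methylene carbon, C8. The trifluoromethoxy group stands on C5, and C5, C7 and C8 each carry one hydrogen.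

The comparison is of electronic energies in the gas phase; a reaction energy is the difference between the reactant and the product, each at its lowest located minimum; the geometries come from B3LYP-D3(BJ)/def2-SVP and stay the same at both levels. This step's reaction energy is -39.4 kcal/mol at M06-2X/def2-TZVP and -43.1 kcal/mol at ωB97M-V/def2-TZVP, a shift of -3.7 kcal/mol. In this class, with 360 steps counted, the shift has a median of -3.2 kcal/mol, eight of ten from -4.0 kcal/mol to -2.5 kcal/mol; this step is among those counted and lies inside that span. As to a further step of the class, its reaction energy at M06-2X/def2-TZVP less 3.2 kcal/mol stands for the one at ωB97M-V/def2-TZVP, usually to within 0.8 kcal/mol, that span's farthest reach from its median; such a margin covers the move from one level to the other and says nothing of the error left at the second. On this step: -39.4 kcal/mol less 3.2 kcal/mol gives -42.6 kcal/mol, where ωB97M-V/def2-TZVP gives -43.1 kcal/mol, a gap of 0.5 kcal/mol, inside the margin.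

How often such an estimate holds was counted on some computed cases of the class; for further cases it may hold less often.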